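`FC(F)(F)[C:2]#[N+:9][O-:8].C[C:6]1=[CH:7]CCCC1=O`

On C2 of the dipole `[O-:8][N+:9]#[C:2]C(F)(F)F` sits a trifluoromethyl group, and N9 links that carbon to O8. On C6 of the ring partner sits either a methyl group or a fluorine atom, and the ketone carbonyl stands directly beside C6. C7, the other end of the double bond, carries a hydrogen. The partner of the methyl member is `C[C:6]1=[CH:7]CCCC1=O`, and that of the fluoro member is `O=C1CCCC=C1F`: both are six-membered rings.

The one change is therefore the group on C6, an atom that gains a bond. C2-C6 forms, O8-C7 forms, C6-C7 drops to a single bond, C2-N9 drops to a double bond, and the five reacting atoms close a new ring. In the product, C6 has four neighbours and no hydrogen.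

What should a group on that carbon do to the approach of C2? The forecaster reasoned that the methyl group would obstruct C2 as it closes on C6. It thought that C6 would have trouble turning tetrahedral while carrying both the methyl group and the ring carbonyl. The forecaster judged that fluorine would leave the approach open. It reasoned that fluorine would also make C6 easier to pyramidalize. The forecaster concluded that the fluoro member would have the lower barrier, and it guessed a size for the gap.

What follows is electronic energy at ωB97M-V/def2-TZVP on geometries from B3LYP-D3(BJ)/def2-SVP in the gas phase wherever nothing else is named, with each barrier counted from the separated molecules. As to the order of the two barriers, the blind forecast that the fluoro member would have the lower barrier does not hold: the barrier in electronic energy above the separated molecules at ωB97M-V/def2-TZVP//B3LYP-D3(BJ)/def2-SVP in the gas phase for the fluoro member, 12.7 kcal/mol, is higher than that for the methyl member, 11.3 kcal/mol. For the size of the gap, the blind forecast of 2.5 kcal/mol for the gap by which the fluoro member would lie below the other, both barriers taken in electronic energy above the separated molecules at ωB97M-V/def2-TZVP//B3LYP-D3(BJ)/def2-SVP in the gas phase, came out 3.9 kcal/mol too large. In the calculation, the barrier in electronic energy above the separated molecules at ωB97M-V/def2-TZVP//B3LYP-D3(BJ)/def2-SVP in the gas phase of the fluoro member lies 1.4 kcal/mol above that of the methyl member.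

What do the two transition states look like at the atom that carries the group? The bond to ask about is C2-C6, the one that forms on C6 itself. C2-C6 at the transition state of the fluoro member, 2.21 Å, is shorter than that bond at the transition state of the methyl member, 2.25 Å.

O8-C7 forms on the neighbouring atom, C7. How do the two new bonds stand in each member? The optimised saddle points have 2.25 Å for C2-C6 and 2.33 Å for O8-C7 at the transition state of the methyl member and 2.21 Å for C2-C6 and 2.31 Å for O8-C7 at the transition state of the fluoro member.

How far have the bonds come, and how evenly? By bond order is meant the Wiberg bond order in the IAO basis, at B3LYP-D3(BJ)/def2-SVP. The two members are about the same in the O8-C7 distance, the mean share of their change in bond order that the two forming bonds have made and the synchronicity, all at the transition state.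

Where on the path does the saddle point stand? The transition state is early in both members.

And where does the step end, once the ring is closed? The reaction energy in electronic energy between the separate, relaxed molecules of the two sides at ωB97M-V/def2-TZVP//B3LYP-D3(BJ)/def2-SVP in the gas phase for the methyl member, -51.2 kcal/mol, and that for the fluoro member, -50.3 kcal/mol, are about the same.

For the method that supplied the geometries, the barrier in electronic energy above the separated molecules at B3LYP-D3(BJ)/def2-SVP in the gas phase for the methyl member, 6.1 kcal/mol, is lower than that for the fluoro member, 8.3 kcal/mol.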